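`CC[N+:1](=[CH2:5])[O-:6].CO/[CH:2]=[CH:8]/C>>CC[N:1]1[CH2:5][C@@H:2](OC)[C@H:8](C)[O:6]1`

`CC[N+:1](=[CH2:5])[O-:6].C/[CH:8]=[CH:2]/CO>>CC[N:1]1[CH2:5][C@@H:2](CO)[C@H:8](C)[O:6]1`

The two reactions drawn here belong to one class: read from left to right, each is a 1,3-dipolar cycloaddition of a nitrone to an alkene.

Same in both, the methoxy member and the hydroxymethyl member: the nitrone. It has an ethyl group on N1, a double bond from N1 to the methylene carbon C5, and the oxygen O6 on N1. As drawn, N1 carries the formal positive charge and O6 the formal negative one. Also the same: the alkene carbon C8, which bears a methyl group and is double-bonded to C2.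

Two bonds form in both reactions, C5-C2 and O6-C8. C5-N1 drops to a single bond, and C2-C8 drops to a single bond. No bond breaks in the drawing, and the product has no formal charges.

The one changed group sits on C2, an atom that gains a bond. In the methoxy member, the oxygen of the methoxy group is bonded directly to C2. In the hydroxymethyl member, a methylene carbon is bonded to C2 and carries the hydroxyl group.

Each product has a saturated ring of five atoms, N1, C5, C2, C8 and O6, with the ring closed by the N1-O6 bond. The ethyl group stays on N1, the methyl group on C8 and the changed group on C2. C2 and C8 are stereocentres as drawn.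

Which barrier is the lower is said only for gaps over 1.0 kcal/mol; the barriers are given in electronic energy, in the gas phase; the two barriers have the same kind of zero: the separated molecules; no structure is optimised anew for either level: the geometries are those of B3LYP-D3(BJ)/def2-SVP.

At B3LYP-D3(BJ)/def2-SVP the calculation gives 10.7 kcal/mol for the methoxy member and 6.2 kcal/mol for the hydroxymethyl member; between the two lies a gap of 4.5 kcal/mol, the hydroxymethyl member being the lower.

At B3LYP-D3(BJ)/def2-TZVP, the methoxy member has a barrier of 15.9 kcal/mol and the hydroxymethyl member one of 11.5 kcal/mol; the gap is 4.4 kcal/mol, and the lower barrier is the hydroxymethyl member's.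

Set against B3LYP-D3(BJ)/def2-SVP, B3LYP-D3(BJ)/def2-TZVP moves the methoxy member's barrier by +5.2 kcal/mol and the hydroxymethyl member's by +5.3 kcal/mol; the gap between the two, counted as the hydroxymethyl member's barrier less the methoxy member's, changes from -4.5 kcal/mol to -4.4 kcal/mol, by 0.1 kcal/mol.

With 211 pairs of 286 reactions of this class counted, a single barrier moves by a median of 5.3 kcal/mol, the gap of a pair by a median of 0.4 kcal/mol, signs left aside; eight of ten gaps stay within 1.0 kcal/mol; 136 of the pairs have a gap that is called at B3LYP-D3(BJ)/def2-SVP: at B3LYP-D3(BJ)/def2-TZVP the order is kept in 117 of these, turned round in 2 and too close to call in 17; this pair is among those counted.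

Where a further pair of the class comes in, take the gap at B3LYP-D3(BJ)/def2-SVP as the estimate of the gap at B3LYP-D3(BJ)/def2-TZVP, usually to within 1.0 kcal/mol; a barrier by itself moves by 5.3 kcal/mol in the median, at least twice as far as a gap (0.4 kcal/mol); what is counted is what the change of level does to a pair's gap, not the error of either level.

With 0.1 kcal/mol, the move of this pair's gap lies within the allowance of 1.0 kcal/mol; and the order stands: the lower barrier is the hydroxymethyl member's at B3LYP-D3(BJ)/def2-SVP and at B3LYP-D3(BJ)/def2-TZVP.

How often such an estimate holds was counted on some computed cases of the class; for further cases it may hold less often.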